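`C[NH:3][CH2:9]C#N`

Both members share one skeleton: a methyl-bearing amine nitrogen, N3, bonded directly to a carbon, C9, that carries the hydrogen H9 and a cyano group. The hydrogen member is `C[NH:3][CH2:9]C#N` and the cyano member is `C[NH:3][CH:9](C#N)C#N`. The step moves H9 across the bond that joins the two atoms: C9-H9 breaks and N3-H9 forms, and the product is drawn with a positive formal charge on N3 and a negative one on C9, as in `C[NH:3][CH2:9]C#N>>C[NH2+:3][CH-:9]C#N`. The one position that varies sits on C9 itself, an atom that gives up a bond; there a hydrogen is exchanged for another cyano group. N3 and its methyl group are drawn alike in the two members.

The forecaster reasoned that the barrier would depend on the stabilisation of the negative charge developing on C9. It reasoned that two cyano groups would spread this charge over a wider frame than a single one could. The forecaster assumed a product-like transition state, and it thought that the geometric cost of the transfer should cancel between the members. The cyano member was therefore expected to have the clearly lower barrier.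

For the energies, barriers are counted from the minimum at the reactant end of the path; unless something else is named they are given in electronic energy, in the gas phase, at ωB97M-V/def2-TZVP//B3LYP-D3(BJ)/def2-SVP. On the ranking of the two members, the blind forecast that the cyano member would have the lower barrier holds: the barrier in electronic energy above the minimum at the reactant end of the path at ωB97M-V/def2-TZVP//B3LYP-D3(BJ)/def2-SVP in the gas phase for the cyano member, 59.5 kcal/mol, is lower than that for the hydrogen member, 70.3 kcal/mol. In the calculation, the barrier in electronic energy above the minimum at the reactant end of the path at ωB97M-V/def2-TZVP//B3LYP-D3(BJ)/def2-SVP in the gas phase of the cyano member lies 10.8 kcal/mol below that of the hydrogen member. The blind forecast of 12.0 kcal/mol for the gap by which the cyano member would lie below the other, both barriers taken in electronic energy above the minimum at the reactant end of the path at ωB97M-V/def2-TZVP//B3LYP-D3(BJ)/def2-SVP in the gas phase, came out 1.2 kcal/mol too large, which counts as a hit.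

The substituent stands on C9. The bond to ask about next is C9-H9. In the optimised saddle points, C9-H9 at the transition state of the hydrogen member, 1.39 Å, is longer than that bond at the transition state of the cyano member, 1.33 Å. At the nitrogen end of the transfer, N3-H9 at the transition state of the hydrogen member, 1.17 Å, is shorter than that bond at the transition state of the cyano member, 1.22 Å. Regarding the place of the saddle point along the path, the transition state is central in both members.

The charges come next, and for them the bond orders are of Wiberg's kind, in the IAO basis and the charges are IAO charges, at B3LYP-D3(BJ)/def2-SVP. On the carbon that bears the varied group, the charge on C9 at the transition state of the cyano member, -0.23 e, is more positive than that at the transition state of the hydrogen member, -0.40 e. For the remaining reacting atoms, the two members are about the same in the charge on H9 and the charge on N3, all at the transition state.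

There remains the question of where the step ends. Between the two minima of each path, the reaction energy in electronic energy between the minima at the two ends of the path at ωB97M-V/def2-TZVP//B3LYP-D3(BJ)/def2-SVP in the gas phase for the hydrogen member, 43.2 kcal/mol, is higher than that for the cyano member, 24.4 kcal/mol. The geometry's own level offers a further view of the two barriers: the computed values are a barrier of 68.4 kcal/mol in electronic energy above the minimum at the reactant end of the path at B3LYP-D3(BJ)/def2-SVP in the gas phase for the hydrogen member and a barrier of 55.8 kcal/mol in electronic energy above the minimum at the reactant end of the path at B3LYP-D3(BJ)/def2-SVP in the gas phase for the cyano member.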